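`C[C:2]#[N+:9][O-:3].C/[CH:8]=[CH:1]\CO>>C[C:2]1=[N:9][O:3][C@@H:8](C)[C@H:1]1CO`

`C[C:2]#[N+:9][O-:3].CO/[CH:1]=[CH:8]\C>>CO[C@H:1]1[C:2](C)=[N:9][O:3][C@H:8]1C`

As drawn, from left to right, either reaction is a 1,3-dipolar cycloaddition of a nitrile oxide to an alkene.

The hydroxymethyl member and the methoxy member share one nitrile oxide: a methyl group on C2, then the chain C2, N9, O3, with a positive formal charge on N9 and a negative one on O3. They also share the alkene carbons C1 and C8, and in each alkene C8 carries a methyl group. Two bonds form, C2-C1 and O3-C8. No bond breaks as drawn: C1-C8 drops to a single bond, and C2-N9, triple in the nitrile oxide, is double in the product. The one group that is changed sits on C1, an atom that gains a bond. In the hydroxymethyl member, C1 carries a hydroxymethyl group, attached through its carbon; in the methoxy member, C1 carries a methoxy group, attached through its oxygen. Each product is a five-membered ring of C2, N9, O3, C8 and C1, with methyl groups on C2 and C8 and the changed group on C1.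

Either member's barrier starts from the separated molecules; which barrier is the lower is said only for gaps over 1.0 kcal/mol; one set of geometries, from the gas phase, serves both media; the numbers compared are electronic energies at B3LYP-D3(BJ)/def2-SVP.

For the hydroxymethyl member the barrier in the gas phase is 9.0 kcal/mol, for the methoxy member it is 13.3 kcal/mol, a gap of 4.3 kcal/mol with the hydroxymethyl member as the lower.

The hydroxymethyl member comes to a barrier of 10.1 kcal/mol in a conductor-like polarizable continuum model of toluene, the methoxy member to one of 14.6 kcal/mol: the two lie 4.5 kcal/mol apart, and the hydroxymethyl member has the lower barrier.

The hydroxymethyl member's barrier moves by +1.1 kcal/mol from the gas phase to the conductor-like model of toluene, the methoxy member's by +1.3 kcal/mol; with its sign, as the methoxy member's barrier less the hydroxymethyl member's, the gap reads +4.3 kcal/mol and then +4.5 kcal/mol: a move of 0.2 kcal/mol.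

With 781 pairs of 884 reactions of this class counted, barriers move by 0.9 kcal/mol in the median, gaps by 0.2 kcal/mol, each taken without its sign; in eight of ten pairs the gap moves by 0.4 kcal/mol at most; 445 of the pairs have a gap that is called in the gas phase: in the conductor-like model of toluene the order is kept in 420 of these, turned round in none and too close to call in 25; this pair is one of those counted.

Where a further pair of the class comes in, the estimate of the gap in the conductor-like model of toluene is the gap in the gas phase, to within 0.4 kcal/mol in eight cases of ten; a barrier by itself moves by 0.9 kcal/mol in the median, at least twice as far as a gap (0.2 kcal/mol); these numbers are on the change of medium alone, not on how true the continuum model is.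

The gap of this pair moves by 0.2 kcal/mol, which lies within the 0.4 kcal/mol of eight in ten; the hydroxymethyl member has the lower barrier in the gas phase and in the conductor-like model of toluene alike: the order holds.

How often such an estimate holds was counted on some computed cases of the class; for further cases it may hold less often.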